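An ethyl group on one side and a trifluoromethyl group on the other: those are the groups to pick out at the reacting atoms of `CC[CH:1]=[N+:7]=[N-:5].FC(F)(F)[C:9]#[CH:8]>>CC[C@H:1]1[N:7]=[N:5][CH:8]=[C:9]1C(F)(F)F`. As drawn, from left to right, this step is a 1,3-dipolar cycloaddition of a diazo compound to an alkyne.

Start with the diazo compound, `CC[CH:1]=[N+:7]=[N-:5]`. Its carbon C1 carries the ethyl group and one hydrogen, and it is joined to N7, the middle nitrogen of the chain, which is drawn with a positive charge. N5, at the end of the chain, is drawn with a negative charge and carries nothing else. The molecule as a whole is neutral.

The alkyne, `FC(F)(F)[C:9]#[CH:8]`, has two different ends. Its end carbon C8 carries one hydrogen. Its inner carbon C9 carries the trifluoromethyl group, three fluorine atoms on one carbon, attached directly to the triple bond. The chain of the diazo compound also has two different ends: a carbon with an ethyl group and a bare nitrogen. The two molecules could therefore pair up in two ways.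

Now read the product, `CC[C@H:1]1[N:7]=[N:5][CH:8]=[C:9]1C(F)(F)F`, to see which way is drawn. C1-C9 forms, joining the carbon with the ethyl group to the carbon with the trifluoromethyl group. N5-C8 forms, joining the end nitrogen to the alkyne carbon that has the hydrogen. A ring therefore closes through C1, N7, N5, C8 and C9, and nothing leaves: every atom of both molecules is still there.

No bond breaks. C1-N7 drops to a single bond. C9-C8 drops from a triple to a double bond. N7-N5 is drawn as a double bond on both sides of the arrow. The formal charges of the diazo compound are gone from the drawn product.

In the product, the ethyl group and the trifluoromethyl group stand on neighbouring ring atoms, C1 and C9. C1 now bears four different things: hydrogen, the ethyl group, N7 and C9. The product is drawn as one mirror form. C8 keeps its hydrogen. At the saddle point, the reacting atoms form a ring of five atoms.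

At B3LYP-D3(BJ)/def2-SVP in the gas phase: electronic energies, counted from the complex of the two partners; a bond's progress is the share made of its change in Wiberg bond order between the path's two ends. The step has a barrier of 9.6 kcal/mol and a reaction energy of -56.4 kcal/mol. The saddle point has C1-C9 at 2.29 Å (bond order 0.27) and N5-C8 at 2.36 Å (bond order 0.24). 23%: so far, on the mean, the two forming bonds have come at the saddle point; over 233 steps of the class, computed alike, the median is 27%, and the middle eight tenths run from 23% to 30%: this step lies at the lower edge of that span, within a point of its end. Of these steps the half with a reaction energy of -44.0 kcal/mol or under has its saddle points at a median of 25%, the other half at 28%: in this class the bonds have come less far at the saddle points of the more downhill steps; this step is of the more downhill half. Over 87 classes computed alike the classes' saddle points lie at a median of 27% in the most downhill third of the classes, by their median reaction energies (-107.9 kcal/mol to -31.5 kcal/mol), of 39% in the middle third and of 51% in the third at the uphill end (-9.5 kcal/mol to +39.7 kcal/mol); this step's class, at -44.0 kcal/mol, stands in the first third; for related steps textbooks know this direction, the more downhill the earlier the saddle point, as the Hammond postulate. Within 4 points of the median of this step's class: there lie eight of ten or more of its steps, and so much a next step of the class has to allow for; less far the more downhill that next step is.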